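Let us put the drawing on the board: `[CH:4]#[N+:2][CH2-:7].C[C:8](CC#N)=[CH2:6]>>C[C@@:8]1(CC#N)[CH:4]=[N:2][CH2:7][CH2:6]1`. On the left we have a chain of three atoms, C4, N2 and C7, with a formal positive charge on N2 and a formal negative charge on C7. C4 carries one hydrogen and C7 carries two. In the alkene, C6 is a bare methylene end, and C8 bears a methyl group and a cyanomethyl group. We see that C4-C8 forms and C7-C6 forms. The product is a five-membered ring of C8, C4, N2, C7 and C6, with a carbon-nitrogen double bond between C4 and N2, and C8 keeps both of its groups.

The step drawn here, read from left to right, is a 1,3-dipolar cycloaddition of a nitrile ylide to an alkene.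

What would one expect from these structures alone? The forecaster judged that the methyl and cyanomethyl groups on C8 would leave the alkene essentially unactivated. It reasoned that the distortion needed to bend the ylide would be small and that the orbital match with the alkene would be good. For the overall energy, the forecaster argued that two pi bonds would be traded for two carbon-carbon sigma bonds. One of those pi bonds would sit in a high-energy dipole. It expected a negative reaction energy.

Now we need a common footing for the energies.

The setting, unless another is named: electronic energy, ωB97M-V/def2-TZVP//B3LYP-D3(BJ)/def2-SVP, the gas phase, with a barrier measured from the separated molecules.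

The calculation gives a barrier that comes to 7.2 kcal/mol above the separated molecules, in electronic energy at ωB97M-V/def2-TZVP//B3LYP-D3(BJ)/def2-SVP in the gas phase. Concerning the climb, the blind forecast of 11.0 kcal/mol for the barrier in electronic energy above the separated molecules at ωB97M-V/def2-TZVP//B3LYP-D3(BJ)/def2-SVP in the gas phase lies 3.8 kcal/mol over the calculated value.

Let us walk along the kinds of energy, keeping the separated molecules as our zero. With the zero-point term we have a barrier that comes to 8.6 kcal/mol above the separated molecules, in electronic energy with zero-point energy at ωB97M-V/def2-TZVP//B3LYP-D3(BJ)/def2-SVP in the gas phase. Enthalpy brings a barrier that comes to 7.9 kcal/mol above the separated molecules, in enthalpy at ωB97M-V/def2-TZVP//B3LYP-D3(BJ)/def2-SVP in the gas phase. For free energy we write down a barrier that comes to 20.5 kcal/mol above the separated molecules, in free energy (harmonic, 1 atm) at ωB97M-V/def2-TZVP//B3LYP-D3(BJ)/def2-SVP in the gas phase.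

The treatment of low modes after Grimme gives each vibration an entropy between that of a harmonic oscillator and that of a free rotor, the softer the vibration the closer to the rotor, while zero-point energy and enthalpy stay harmonic. That treatment brings us to a barrier that comes to 20.7 kcal/mol above the separated molecules, in free energy (low modes after Grimme, 1 atm) at ωB97M-V/def2-TZVP//B3LYP-D3(BJ)/def2-SVP in the gas phase. Next comes the standard state, and the harmonic form stands at a barrier that comes to 18.6 kcal/mol above the separated molecules, in free energy (harmonic, 1 M) at ωB97M-V/def2-TZVP//B3LYP-D3(BJ)/def2-SVP in the gas phase. Its partner with the low-mode treatment is a barrier that comes to 18.8 kcal/mol above the separated molecules, in free energy (low modes after Grimme, 1 M) at ωB97M-V/def2-TZVP//B3LYP-D3(BJ)/def2-SVP in the gas phase.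

Now we move the zero itself, to the complex that the two partners form. From there we count a barrier that comes to 10.8 kcal/mol above the complex of the two partners, in electronic energy at ωB97M-V/def2-TZVP//B3LYP-D3(BJ)/def2-SVP in the gas phase. In free energy the same zero offers a barrier that comes to 15.0 kcal/mol above the complex of the two partners, in free energy (harmonic, 1 M) at ωB97M-V/def2-TZVP//B3LYP-D3(BJ)/def2-SVP in the gas phase. Counted from the complex of the two partners the barrier in electronic energy at B3LYP-D3(BJ)/def2-SVP in the gas phase is 5.4 kcal/mol higher than counted from the separated molecules. The depth of the complex is no sharp number here: in a double-zeta basis close partners borrow each other's basis functions, and that lowers both the complex and the transition state by a few kcal/mol against the separated molecules.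

Where does the step lead? The path ends at a reaction energy of -63.2 kcal/mol between the minima at the two ends of the path, in electronic energy at B3LYP-D3(BJ)/def2-SVP in the gas phase. We also have a reaction energy of -71.1 kcal/mol between the minima at the two ends of the path, in electronic energy at ωB97M-V/def2-TZVP//B3LYP-D3(BJ)/def2-SVP in the gas phase. The calculation adds a reaction energy of -75.1 kcal/mol between the separate, relaxed molecules of the two sides, in electronic energy at ωB97M-V/def2-TZVP//B3LYP-D3(BJ)/def2-SVP in the gas phase. The blind forecast of -58.0 kcal/mol for the reaction energy in electronic energy between the separate, relaxed molecules of the two sides at ωB97M-V/def2-TZVP//B3LYP-D3(BJ)/def2-SVP in the gas phase lies 17.1 kcal/mol over the calculated value.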